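Let us start with what is drawn on the board: `C[Si](C)(C)[C:4]([CH:1]=[CH2:5])=[CH2:9].N#C[C:3]#[CH:6]>>C[Si](C)(C)[C:4]1=[CH:1][CH2:5][C:3](C#N)=[CH:6][CH2:9]1`. The trimethylsilyl group sits on C4, and C4 is bonded to both C1 and C9. The cyano group sits on C3, and C6 carries a hydrogen. C5 and C9 are the two methylene ends. Two bonds form, C5-C3 and C9-C6, and a ring of six atoms closes. C1-C4 rises to a double bond, C5-C1 and C4-C9 drop to single bonds, and C3-C6 drops to a double bond.

The step drawn here, read from left to right, is a Diels-Alder reaction with an alkyne as the dienophile.

The forecaster reasoned that the cyano group would bring the acceptor orbital of the alkyne closer to the donor orbital of the diene. It expected the silyl group to act as a mild donor and push the occupied orbital of the diene upward. The forecaster thought an alkyne would be a stiffer partner than the matching alkene. It expected the barrier to include the cost of turning the diene from its extended form to its folded form. For the energy of the whole step, the forecaster reasoned that two pi bonds would be traded for two strong carbon-carbon sigma bonds. It expected this closure to be strongly downhill.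

We turn to energies, and what follows is electronic energy at ωB97M-V/def2-TZVP on geometries from B3LYP-D3(BJ)/def2-SVP in the gas phase, with each barrier counted from the separated molecules, wherever nothing else is named. Our starting figure for the saddle point is a barrier that comes to 18.0 kcal/mol in electronic energy above the separated molecules at ωB97M-V/def2-TZVP//B3LYP-D3(BJ)/def2-SVP in the gas phase. The blind forecast of 21.0 kcal/mol for the barrier in electronic energy above the separated molecules at ωB97M-V/def2-TZVP//B3LYP-D3(BJ)/def2-SVP in the gas phase was 3.0 kcal/mol too high.

Now we walk through the kinds of energy. With zero-point energy in the count we have a barrier that comes to 18.9 kcal/mol in electronic energy with zero-point energy above the separated molecules at ωB97M-V/def2-TZVP//B3LYP-D3(BJ)/def2-SVP in the gas phase. Going from electronic energy to electronic energy with zero-point energy at B3LYP-D3(BJ)/def2-SVP in the gas phase moves the barrier, counted from the separated molecules, by 0.9 kcal/mol: the two values count as about the same. Enthalpy comes next, with a barrier that comes to 18.3 kcal/mol in enthalpy above the separated molecules at ωB97M-V/def2-TZVP//B3LYP-D3(BJ)/def2-SVP in the gas phase. Going from electronic energy to enthalpy at B3LYP-D3(BJ)/def2-SVP in the gas phase moves the barrier, counted from the separated molecules, by 0.3 kcal/mol: the two values count as about the same. Then we reach a barrier that comes to 29.4 kcal/mol in free energy (harmonic, 1 atm) above the separated molecules at ωB97M-V/def2-TZVP//B3LYP-D3(BJ)/def2-SVP in the gas phase. Going from electronic energy to free energy (harmonic, 1 atm) at B3LYP-D3(BJ)/def2-SVP in the gas phase raises the barrier, counted from the separated molecules, by 11.4 kcal/mol.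

The treatment of low modes after Grimme places the entropy of each vibration between that of a harmonic oscillator and that of a free rotor, closer to the rotor the softer the vibration, while zero-point energy and enthalpy stay harmonic. That treatment brings us a barrier that comes to 30.4 kcal/mol in free energy (low modes after Grimme, 1 atm) above the separated molecules at ωB97M-V/def2-TZVP//B3LYP-D3(BJ)/def2-SVP in the gas phase. Now we change the standard state. The harmonic treatment gives a barrier that comes to 27.5 kcal/mol in free energy (harmonic, 1 M) above the separated molecules at ωB97M-V/def2-TZVP//B3LYP-D3(BJ)/def2-SVP in the gas phase. The Grimme treatment gives a barrier that comes to 28.5 kcal/mol in free energy (low modes after Grimme, 1 M) above the separated molecules at ωB97M-V/def2-TZVP//B3LYP-D3(BJ)/def2-SVP in the gas phase.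

Next we move the zero to the complex of the two partners. Here we write down a barrier that comes to 19.8 kcal/mol in electronic energy above the complex of the two partners at ωB97M-V/def2-TZVP//B3LYP-D3(BJ)/def2-SVP in the gas phase. Beside it we write a barrier that comes to 22.0 kcal/mol in free energy (low modes after Grimme, 1 M) above the complex of the two partners at ωB97M-V/def2-TZVP//B3LYP-D3(BJ)/def2-SVP in the gas phase.

How far apart do the two zeros lie? Counted from the complex of the two partners the barrier in electronic energy at B3LYP-D3(BJ)/def2-SVP in the gas phase is 2.5 kcal/mol higher than counted from the separated molecules. One caution: in a basis of this size each partner borrows the other's basis functions once the two are close, which lowers the complex and the transition state by a few kcal/mol against the separated molecules (basis-set superposition).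

We end on where the step leads. We have a reaction energy that comes to -67.5 kcal/mol in electronic energy between the minima at the two ends of the path at B3LYP-D3(BJ)/def2-SVP in the gas phase. We also have a reaction energy that comes to -68.2 kcal/mol in electronic energy between the minima at the two ends of the path at ωB97M-V/def2-TZVP//B3LYP-D3(BJ)/def2-SVP in the gas phase. The last figure is a reaction energy that comes to -70.0 kcal/mol in electronic energy between the separate, relaxed molecules of the two sides at ωB97M-V/def2-TZVP//B3LYP-D3(BJ)/def2-SVP in the gas phase. The blind forecast of -56.0 kcal/mol for the reaction energy in electronic energy between the separate, relaxed molecules of the two sides at ωB97M-V/def2-TZVP//B3LYP-D3(BJ)/def2-SVP in the gas phase was 14.0 kcal/mol too high.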